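`CC(=O)OC[C:9](=[CH2:4])[CH2:3][O:7][S@@:1](C)=O`

C9 stands at the centre of the allyl unit: it bears an acetoxymethyl group, is doubly bonded to the methylene carbon C4 and is singly bonded to the methylene carbon C3. C3 carries the oxygen O7, and O7 is bonded to the sulfur S1, which also bears a methyl group and a doubly bonded oxygen and is a stereocentre as drawn. C4 carries only its two hydrogens besides C9. The reaction as drawn is `CC(=O)OC[C:9](=[CH2:4])[CH2:3][O:7][S@@:1](C)=O>>CC(=O)OC[C:9]([CH2:4][S:1](C)(=O)=[O:7])=[CH2:3]`. As drawn, from left to right, this step is a [2,3] rearrangement of an allyl sulfinate to an allyl sulfone. The new bond C4-S1 forms between the sulfur and the terminal alkene carbon, and C3-O7 breaks. C4-C9 drops to a single bond, C9-C3 rises to a double bond, and O7-S1 rises to a double bond. At the saddle point the reacting atoms S1, O7, C3, C9 and C4 form a ring of five atoms. In the product, S1 bears two doubly bonded oxygens, the methyl group and C4, and C3 is the new methylene end of the alkene. Gas phase, electronic energies, barriers from the reactant at its lowest located minimum; the geometries come from B3LYP-D3(BJ)/def2-SVP. From B3LYP-D3(BJ)/def2-SVP to B3LYP-D3(BJ)/def2-TZVP this step's barrier goes from 34.9 kcal/mol to 28.2 kcal/mol: by -6.7 kcal/mol. Computed alike, 98 steps of its class show a median move of -7.1 kcal/mol; eight of ten are found in the span from -7.8 kcal/mol to -6.1 kcal/mol: this step lies inside that span. For a next step computed alike, put the B3LYP-D3(BJ)/def2-TZVP barrier at the B3LYP-D3(BJ)/def2-SVP barrier plus the class's median, allowance 1.0 kcal/mol: it held in eight of ten or more of these steps. This step's own barriers, 34.9 kcal/mol at B3LYP-D3(BJ)/def2-SVP and 28.2 kcal/mol at B3LYP-D3(BJ)/def2-TZVP, differ by 6.7 kcal/mol; with the median added the sum reads 27.8 kcal/mol and misses by 0.4 kcal/mol: within the allowance. This step is one of the 98 steps counted.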